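Take the step `FC(F)(F)[C:2]([C@H:7](F)[CH2:6][CH:8]=[CH2:9])=[CH2:5]>>FC(F)(F)/[C:2](=[CH:7]\F)[CH2:5][CH2:9][CH:8]=[CH2:6]`: C9-C5 has to be made and C6-C7 has to be broken. Read the labels with me. C2 carries the trifluoromethyl group and a double bond to the methylene end C5, and it is joined to C7, which bears the fluorine. From C7 the chain runs on through C6 to C8, and C8 has a double bond to C9. What has to happen to the other bonds in the drawing? C7-C2 rises to a double bond, C8-C6 rises to a double bond, C2-C5 drops to a single bond, and C9-C8 drops to a single bond. In the product, C2 is joined to C5, C5 to C9 and C9 to C8, with C6 as the new methylene end. The step drawn here, read from left to right, is a Cope rearrangement.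

Where does the calculation stand? The saddle point and the minima on both sides were optimised at B3LYP-D3(BJ)/def2-SVP, and at the saddle point the reacting atoms form a ring of six atoms, in a chair. Every other level you meet in this case is a single point on those geometries. So what is open? How high is the barrier at the level of the geometries, and what reaction energy goes with it? And what does each of the other levels give?

Here the level is B3LYP-D3(BJ)/def2-SVP in the gas phase, energies are told in electronic energy and a barrier is measured from the reactant at its lowest located minimum, save where something else is named. The climb to the saddle point comes out as a barrier of 32.3 kcal/mol above the reactant at its lowest located minimum, in electronic energy at B3LYP-D3(BJ)/def2-SVP in the gas phase. The step as a whole carries a 1.9 kcal/mol reaction energy between the reactant and the product, each at its lowest located minimum, in electronic energy at B3LYP-D3(BJ)/def2-SVP in the gas phase.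

Now leave the geometries alone and change the level. What does the next single point give? You find a barrier of 31.7 kcal/mol above the reactant at its lowest located minimum, in electronic energy at PBE0-D3(BJ)/def2-TZVP//B3LYP-D3(BJ)/def2-SVP in the gas phase. Beside it stands a 2.1 kcal/mol reaction energy between the reactant and the product, each at its lowest located minimum, in electronic energy at PBE0-D3(BJ)/def2-TZVP//B3LYP-D3(BJ)/def2-SVP in the gas phase. And the size of the shift? Set against B3LYP-D3(BJ)/def2-SVP, PBE0-D3(BJ)/def2-TZVP//B3LYP-D3(BJ)/def2-SVP moves the barrier, counted from the reactant at its lowest located minimum, by 0.6 kcal/mol: the two values count as about the same; both barriers are in electronic energy in the gas phase.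

One single point remains. Here you find a barrier of 35.4 kcal/mol above the reactant at its lowest located minimum, in electronic energy at ωB97X-D/def2-SVP//B3LYP-D3(BJ)/def2-SVP in the gas phase. Beside it stands a 1.4 kcal/mol reaction energy between the reactant and the product, each at its lowest located minimum, in electronic energy at ωB97X-D/def2-SVP//B3LYP-D3(BJ)/def2-SVP in the gas phase. And the shift this time? Set against B3LYP-D3(BJ)/def2-SVP, ωB97X-D/def2-SVP//B3LYP-D3(BJ)/def2-SVP raises the barrier, counted from the reactant at its lowest located minimum, by 3.1 kcal/mol; both barriers are in electronic energy in the gas phase.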